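`CCC[C:4]([CH:2]=[CH2:9])=[CH2:8].FC(F)[CH:3]=[O:6]`

How high is the barrier of the step below, and what does each value quoted for it stand for?

Six reacting atoms form the ring at the transition state in which the bonds change: C9, C2, C4 and C8 from the diene, O6 and C3 from the heterodienophile. The step as drawn is `CCC[C:4]([CH:2]=[CH2:9])=[CH2:8].FC(F)[CH:3]=[O:6]>>CCC[C:4]1=[CH:2][CH2:9][C@@H:3](C(F)F)[O:6][CH2:8]1`. The step drawn here, read from left to right, is a hetero-Diels-Alder reaction of a diene with a heterodienophile. Two bonds form, C9-C3 and C8-O6. C3-O6 drops to a single bond, and so do C9-C2 and C4-C8, while C2-C4 rises to a double bond. The product is a six-membered ring holding one oxygen atom, with the propyl chain on C4 and the difluoromethyl group on C3. The transition state is exo, with the difluoromethyl group as the reference group.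

Two questions are open. How high does this saddle point stand, and what becomes of that height when the kind of energy changes?

What follows is electronic energy at ωB97M-V/def2-TZVP on geometries from B3LYP-D3(BJ)/def2-SVP in the gas phase, with each barrier counted from the separated molecules, wherever nothing else is named. The calculation arrives at a barrier of 19.2 kcal/mol at ωB97M-V/def2-TZVP//B3LYP-D3(BJ)/def2-SVP in the gas phase, in electronic energy, above the separated molecules. Every value from here on belongs to this same saddle point.

Zero-point energy is the next term to bring in, and with it the step has a barrier of 21.3 kcal/mol at ωB97M-V/def2-TZVP//B3LYP-D3(BJ)/def2-SVP in the gas phase, in electronic energy with zero-point energy, above the separated molecules. At B3LYP-D3(BJ)/def2-SVP in the gas phase, electronic energy with zero-point energy in place of electronic energy raises the barrier, counted from the separated molecules, by 2.1 kcal/mol. Enthalpy is the next kind, and here the step shows a barrier of 20.2 kcal/mol at ωB97M-V/def2-TZVP//B3LYP-D3(BJ)/def2-SVP in the gas phase, in enthalpy, above the separated molecules. At B3LYP-D3(BJ)/def2-SVP in the gas phase, enthalpy in place of electronic energy moves the barrier, counted from the separated molecules, by 1.0 kcal/mol: the two values count as about the same.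

The activation quantity that enters a rate constant is the difference between the transition state and the separated molecules in their standard state, with every thermal contribution counted. For this step the computed value is a barrier of 35.1 kcal/mol at ωB97M-V/def2-TZVP//B3LYP-D3(BJ)/def2-SVP in the gas phase, in free energy (harmonic, 1 atm), above the separated molecules. At B3LYP-D3(BJ)/def2-SVP in the gas phase, free energy (harmonic, 1 atm) in place of electronic energy raises the barrier, counted from the separated molecules, by 15.9 kcal/mol.

What does the treatment of the low modes do to this value? Treated after Grimme, they give a barrier of 35.5 kcal/mol at ωB97M-V/def2-TZVP//B3LYP-D3(BJ)/def2-SVP in the gas phase, in free energy (low modes after Grimme, 1 atm), above the separated molecules.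

One choice remains, the standard state. The harmonic treatment then comes to a barrier of 33.2 kcal/mol at ωB97M-V/def2-TZVP//B3LYP-D3(BJ)/def2-SVP in the gas phase, in free energy (harmonic, 1 M), above the separated molecules. The Grimme treatment comes to a barrier of 33.6 kcal/mol at ωB97M-V/def2-TZVP//B3LYP-D3(BJ)/def2-SVP in the gas phase, in free energy (low modes after Grimme, 1 M), above the separated molecules.

Where does the step lead? The step has a -30.0 kcal/mol reaction energy at ωB97M-V/def2-TZVP//B3LYP-D3(BJ)/def2-SVP in the gas phase, in electronic energy, between the minima at the two ends of the path. It also shows a -27.8 kcal/mol reaction energy at B3LYP-D3(BJ)/def2-SVP in the gas phase, in electronic energy, between the minima at the two ends of the path.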